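Which groups sit on or next to the reacting atoms of `CC(=O)OC[C:1](=[CH2:5])[N-:2][N+:6]#[C:4]C>>CC(=O)OC[C:1]1=[N:2][N:6]=[C:4](C)[CH2:5]1`? A methyl group sits on C4. C5 is a methylene end, and its neighbour C1 carries an acetoxymethyl group, whose methylene links C1 through oxygen to an acetyl group.

As drawn, from left to right, this step is a 1,5-electrocyclisation of an N-vinyl nitrile imine.

What is the molecule on the left? `[CH2:5]=[C:1](COC(C)=O)[N-:2][N+:6]#[C:4]C` is an open chain with formal charges on two adjacent nitrogens. C5 is doubly bonded to C1, and C1 is singly bonded to N2. N2 bears the negative charge. N6, its neighbour, bears the positive charge and is triply bonded to C4.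

What is the molecule on the right? `CC(=O)OC[C:1]1=[N:2][N:6]=[C:4](C)[CH2:5]1` is a neutral five-membered ring of three carbons and two adjacent nitrogens, with no formal charge on any atom. The ring methylene C5 stands between C1 and C4, the two ring carbons that bear the substituents.

Which bonds are new, and which are gone? The new bond is C4-C5, which closes the ring. No bond breaks. C1-C5 drops to a single bond, N2-C1 rises to a double bond, and C4-N6 drops to a double bond.

Both levels are run on one set of geometries, from B3LYP-D3(BJ)/def2-SVP; by reaction energy is meant the difference between the reactant and the product, each at its lowest located minimum; electronic energies in the gas phase are used throughout. The reaction energy of this step is -38.6 kcal/mol at B3LYP/def2-SVP, -38.2 kcal/mol at B3LYP-D3(BJ)/def2-SVP: a shift of +0.4 kcal/mol. Over 133 counted steps of this class, the shift has a median of -1.5 kcal/mol, eight of ten from -2.1 kcal/mol to -0.7 kcal/mol; among those counted, this step lies over that span. For a further step in this class, take 1.5 kcal/mol off its reaction energy at B3LYP/def2-SVP to estimate the one at B3LYP-D3(BJ)/def2-SVP, usually to within 0.8 kcal/mol (how far the span above reaches from its median); the margin is on the shift between the two levels alone, not on how accurate either level is. Applied to this step, the rule turns -38.6 kcal/mol into -40.1 kcal/mol (less 1.5 kcal/mol), against -38.2 kcal/mol at B3LYP-D3(BJ)/def2-SVP, a gap of 1.9 kcal/mol, outside the margin.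

How often such an estimate holds was counted on some computed cases of the class; for further cases it may hold less often.

B3LYP-D3(BJ)/def2-SVP puts this step's reaction energy too high: on the same geometries ωB97M-V/def2-TZVP gives -50.5 kcal/mol.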